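What could the forecaster see, and what was hidden from it? It saw the two drawn structures, `C[C@@:8](N)([CH2:5]O)[CH2:6][O:7]O` and `C[C@@:8](N)([CH2:6][CH2:5]O)[O:7]O`, the list of bonds that change, and the method to be used. It saw no energy, no distance and no bond order. The drawings themselves say this much. C8 is the quaternary carbon that carries a methyl group, an amino group, the hydroxymethyl carbon C5 and the methylene carbon C6. C6 carries the hydroperoxy oxygen O7. In the product the two groups have changed places: C8-C5 breaks and C6-C5 forms, while C6-O7 breaks and C8-O7 forms. The four reacting atoms make a ring of four atoms at the saddle point.

The forecaster reasoned that a double shift across such a four-centre arrangement would be costly for a neutral closed-shell molecule. It reasoned that O7 would loosen from C6 and leave C6 poor in electrons, and that this would invite C5 to shift onto it. The forecaster thought that C8 would then take positive character, and that the lone pair of the amino group would steady it. The hydroperoxy oxygen was expected to carry the complementary negative character until it closed onto C8. The forecaster concluded that the amino group should take something off the cost, and that the cost would stay high all the same. The forecaster judged that the two ends of the path would differ little in energy, so it expected a transition state midway between them. Both bonds at C8 were expected to be stretched to similar lengths, with the carbon-carbon bond expected to be the slightly longer one.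

What has to be known before anything else? The geometry of the saddle point, starting at C8. The breaking bond starts from C8-C5 at 1.55 Å at the reactant end of the path, and the optimised saddle point has C8-C5 at 2.26 Å at the transition state. On this carbon-carbon distance, the forecast of 2.10 Å for C8-C5 was 0.16 Å too short. The next thing to ask for is the new bond from oxygen to the same carbon. The saddle point shows C8-O7 at 2.42 Å, against C8-O7 at 1.45 Å at the product end of the path. The blind forecast of 2.05 Å for C8-O7 at the transition state was 0.37 Å too short. The other two distances of the ring are C6-C5 at 2.04 Å and C6-O7 at 2.06 Å.

Distances alone do not say how far each bond has changed; what does? A word on definitions is needed here: charges are IAO charges and bond orders are Wiberg bond orders in the IAO basis, at B3LYP-D3(BJ)/def2-SVP. For the two breaking bonds, C8-C5 has covered 74% of the way to its product bond order at the transition state, and C6-O7 has covered 73% of the way to its product bond order. For the two forming bonds, C6-C5 has covered 42% of the way to its product bond order, and C8-O7 has covered 8% of the way to its product bond order. Over the whole ring, on average the four forming and breaking bonds stand at 49% of their change in bond order. As to where the saddle point lies between the two ends, the blind forecast that the transition state would be central holds: the transition state is central.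

Which motion carries the molecule over the top? The saddle point has a single imaginary frequency of 769i cm-1. Within that mode, C6-C5 makes up 46% of the stretching of the four forming and breaking bonds in the imaginary mode, and C6-O7 makes up 40% of the stretching of the four forming and breaking bonds in the imaginary mode.

Where does the charge go? For the oxygen the calculation finds -0.23 e on O7 at the reactant end of the path and -0.53 e on O7 at the transition state. The quaternary carbon carries 0.12 e on C8 at the reactant end of the path and 0.26 e on C8 at the transition state.

How high is the climb, and from where is it counted? The convention comes before the number: barriers are counted from the minimum at the reactant end of the path; unless something else is named they are given in electronic energy, in the gas phase, at ωB97M-V/def2-TZVP//B3LYP-D3(BJ)/def2-SVP. Between the two ends lies a -7.4 kcal/mol reaction energy in electronic energy between the minima at the two ends of the path at ωB97M-V/def2-TZVP//B3LYP-D3(BJ)/def2-SVP in the gas phase. At this level, the two ends lie further apart in energy than the forecaster expected. Does the height depend on the functional? One check yields a barrier of 81.5 kcal/mol in electronic energy above the minimum at the reactant end of the path at B3LYP-D3(BJ)/def2-SVP in the gas phase. A second yields a barrier of 85.1 kcal/mol in electronic energy above the minimum at the reactant end of the path at M06-2X/def2-TZVP//B3LYP-D3(BJ)/def2-SVP in the gas phase. The reference value is a barrier of 84.2 kcal/mol in electronic energy above the minimum at the reactant end of the path at ωB97M-V/def2-TZVP//B3LYP-D3(BJ)/def2-SVP in the gas phase. Set against that number, the blind forecast of 48.0 kcal/mol for the barrier in electronic energy above the minimum at the reactant end of the path at ωB97M-V/def2-TZVP//B3LYP-D3(BJ)/def2-SVP in the gas phase was 36.2 kcal/mol too low.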